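The forecaster had the drawn structures, the list of bonds that change, the method and the medium, and no calculated number at all. The starting materials are `[H]/N=C(\N)[C:8]([CH3:5])=O` and `[N:9]#[C:1]N`, and the product is `[H]/N=C(\N)[C:8](=O)/[N:9]=[C:1](\[CH3:5])N`. To fix the names, partner A is `[H]/N=C(\N)[C:8]([CH3:5])=O`, which bears C5 and C8, and partner B is `[N:9]#[C:1]N`, which bears C1 and N9. On the drawings the job is plain to read. C8-N9 forms, C5-C1 forms, and C5-C8 breaks, so the methyl group leaves the carbonyl carbon and ends up on the carbon of the cyano group. The reacting atoms C5, C8, N9 and C1 have to close a ring of four atoms on the way.

The forecaster reasoned that a methyl group would be a poor group to move across such a ring. It thought that the carbon-carbon bond to be broken was strong and unactivated. It also argued that the amino group on partner B would make C1 a reluctant place for the methyl group to land. The carbonyl group was expected to help somewhat, since the lone pair on N9 could add to C8 and weaken the bond to the methyl group. On balance the forecaster expected a very costly four-centre passage. For the geometry, the forecaster judged that the attack of nitrogen on the carbonyl carbon would be the cheaper motion and would run on further. The methyl group was expected to hang about midway between its old and its new carbon. From those two thoughts the forecaster concluded that the transition state should be called central.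

Now to the optimised saddle point, taking the methyl transfer to begin with. The new carbon-carbon contact comes out as C5-C1 at 2.19 Å at the transition state. The forecast of 2.20 Å for C5-C1 was 0.01 Å too long, which counts as a hit. The bond from nitrogen to the carbonyl carbon appears as C8-N9 at 1.58 Å. On this second distance, the forecast of 1.60 Å for C8-N9 was 0.02 Å too long, which counts as a hit. The old bond of the methyl group is found as C5-C8 at 1.97 Å.

How far have the bonds come? For what follows, bond orders are Wiberg bond orders in the IAO basis and charges are IAO charges. In the calculation, C5-C1 has covered 25% of the way to its product bond order at the transition state, while C8-N9 has covered 59% of the way to its product bond order. C5-C8 has covered 53% of the way to its product bond order. Over the whole set, the three forming and breaking bonds have made 46% of their change in bond order on average. Regarding the place of the saddle point along the path, the blind forecast that the transition state would be central holds: the transition state is central.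

That leaves the cost of getting there. A word on conventions: energies are given in electronic energy at B3LYP-D3(BJ)/def2-SVP in the gas phase, unless something else is named, and a barrier is counted from the complex of the two partners. The climb is computed as a barrier of 82.2 kcal/mol in electronic energy above the complex of the two partners at B3LYP-D3(BJ)/def2-SVP in the gas phase. As to the height, the blind forecast of 60.0 kcal/mol for the barrier in electronic energy above the complex of the two partners at B3LYP-D3(BJ)/def2-SVP in the gas phase was 22.2 kcal/mol too low.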